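Exam question: in `COC(=O)[C:4]([C:3](C[Si](C)(C)C)=[CH2:1])=[N+:2]=[N-:7]>>COC(=O)[C:4]1=[C:3](C[Si](C)(C)C)[CH2:1][N:7]=[N:2]1`, which bonds are made and broken between the labelled atoms, and what barrier does this step carry?

One bond has to be made, C1-N7, and no bond has to be broken outright: the drawn structures otherwise differ in the bond orders along the chain of atoms C1, C3, C4, N2 and N7. As drawn, from left to right, this step is a 1,5-electrocyclisation of a vinyldiazo compound to a 3H-pyrazole.

The reactant is an open chain of these five atoms. C1 is a terminal methylene carbon with two hydrogens, drawn with a double bond to C3. C3 bears a trimethylsilylmethyl group, in which a methylene carbon joins C3 to the silicon atom with its three methyl groups, and a single bond links C3 to C4. C4 bears the methyl ester group through its carbonyl carbon and is drawn with a double bond to N2. N2 carries the formal positive charge and N7, the terminal nitrogen, the formal negative charge, with a double bond drawn between them. The ends of this chain are C1 and N7, and these are the two atoms that have to meet. In the same step C1-C3 drops to a single bond and C3-C4 rises to a double bond. N2-N7 is drawn as a double bond on both sides of the arrow, so the drawing gives it no change.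

The product `COC(=O)[C:4]1=[C:3](C[Si](C)(C)C)[CH2:1][N:7]=[N:2]1` is a five-membered ring of C4, C3, C1, N7 and N2 with no formal charges. C1 is now a ring methylene carbon bonded to N7, C3 bears the trimethylsilylmethyl group, C4 bears the ester group, and N2 is joined to C4 by a single bond.

Barriers from the reactant at its lowest located minimum, in electronic energy, in the gas phase, on geometries optimised at B3LYP-D3(BJ)/def2-SVP. Between M06-2X/def2-TZVP and ωB97M-V/def2-TZVP this step's barrier moves by -3.0 kcal/mol: from 28.1 kcal/mol to 25.1 kcal/mol. The class's own record, 54 steps computed alike: a median move of -3.4 kcal/mol, eight of ten from -3.8 kcal/mol to -3.0 kcal/mol: this step lies at the upper edge of that span. What to allow for on a next step of this class computed alike: 0.4 kcal/mol around the barrier at M06-2X/def2-TZVP with the class's median added, as in eight of ten or more of these steps. Tried on this step: 24.7 kcal/mol expected, 25.1 kcal/mol found at ωB97M-V/def2-TZVP: off by 0.4 kcal/mol, inside the allowance.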